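`C[C:1]1=[CH:6][S:8][C@H:5]1C1OCCO1`

S8-C5, S8-C6, C1-C5 and C6-C1 are the bonds to be made and broken in `C[C:1]1=[CH:6][S:8][C@H:5]1C1OCCO1>>C/[C:1]([CH:6]=[S:8])=[CH:5]\C1OCCO1`. S8-C5 breaks, S8-C6 rises to a double bond, C1-C5 rises to a double bond and C6-C1 drops to a single bond.

What do these four atoms look like in the reactant? In `C[C:1]1=[CH:6][S:8][C@H:5]1C1OCCO1` they make up a four-membered ring, with C1 joined to C6, C6 to S8, S8 to C5 and C5 back to C1. C1 bears the methyl group and carries the ring's double bond to C6, and C6 holds one hydrogen. S8 has single bonds to C6 and C5. C5 is a stereocentre: it holds one hydrogen and is joined to the dioxolane ring through the carbon that bears both oxygens of that five-membered ring.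

Is any atom gained or lost? Reactant and product have the same atoms, so the step is an isomerisation.

What is left when the four-membered ring opens? With S8-C5 broken, the four atoms form an open chain: C5 joined to C1, C1 to C6, C6 to S8. The product `C/[C:1]([CH:6]=[S:8])=[CH:5]\C1OCCO1` is a thioaldehyde, and S8 stands at the end of the chain, bonded to C6 alone. The reactant as drawn holds one double bond among these atoms, the product two, joined through C1 and C6. C5 is a stereocentre in the reactant and none in the product. The drawn product fixes its arrangement instead: the methyl group on C1 and the dioxolane ring on C5 stand on the same side of the double bond between those two carbons.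

What does this ring opening cost?

Each number in a solvent rests on single points at the gas-phase geometries, in electronic energy at B3LYP-D3(BJ)/def2-SVP, and is set against the gas phase; the barrier is counted from the minimum at the reactant end of the path; up to 0.5 kcal/mol counts as about the same. For the opening of the ring the calculation finds a barrier of 24.4 kcal/mol in the gas phase.

In acetonitrile the conductor-like model raises the barrier by 0.1 kcal/mol and SMD lowers it by 0.1 kcal/mol: both count as about the same as in the gas phase. In toluene the conductor-like model raises the barrier by 0.1 kcal/mol and SMD lowers it by 0.2 kcal/mol: both count as about the same as in the gas phase. In the conductor-like model the barrier comes out about the same in acetonitrile and in toluene: 0.0 kcal/mol apart.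

The charges are IAO charges. The labelled atoms are C1, C5, C6 and S8, the four atoms of the drawn ring of the reactant, and at them S8-C5 breaks, S8-C6 and C1-C5 gain double-bond character and C6-C1 drops to a single bond. Signs aside, the labelled atoms bear 0.11 e less charge at the transition state than at the reactant end of the path. Of every 100 steps computed alike whose labelled atoms bear over 0.10 e less charge, signs aside, at the transition state, acetonitrile in the conductor-like model lowers the barrier in 31, leaves it about the same in 36 and raises it in 33: this step is one of the 36 with about the same barrier; in SMD acetonitrile leaves this step's barrier about the same.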